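`c1csc([C:4]#[N+:2][O-:5])c1.COC[CH:9]=[S:6]`

Two bonds have to be made, C4-S6 and O5-C9, in `c1csc([C:4]#[N+:2][O-:5])c1.COC[CH:9]=[S:6]>>COC[C@@H:9]1[O:5][N:2]=[C:4](c2cccs2)[S:6]1`. No bond breaks outright. C4-N2 drops to a double bond, and S6-C9 drops to a single bond. The step drawn here, read from left to right, is a 1,3-dipolar cycloaddition of a nitrile oxide to a thiocarbonyl group. Partner A is `[O-:5][N+:2]#[C:4]c1cccs1`, which bears N2, C4 and O5, and partner B is `COC[CH:9]=[S:6]`, which bears S6 and C9.

What sits on the reacting atoms? C4 carries a thiophene ring, joined through the ring carbon next to sulfur. C9 carries a hydrogen and a methoxymethyl group. In partner A, N2 bears a formal positive charge and O5 a formal negative one; the product shows neither charge, and there O5, N2, C4, S6 and C9 make a ring of five atoms.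

Much stays open in that drawing. Do the two new bonds grow at one pace, or does one come further? Where between the two ends of the path does the transition state lie? Which partner gives electrons, and what does it cost to bend each one into shape?

Start with plain geometry: how long are the new bonds at the saddle point? The optimised structure has lengths of 2.48 Å for C4-S6 and 2.28 Å for O5-C9 at the transition state. Beside these stand C4-S6 measuring 1.78 Å at the product end of the path and O5-C9 measuring 1.42 Å.

What do those distances mean for the bonding itself? Here charges are IAO charges and bond orders are Wiberg bond orders in the IAO basis, at B3LYP-D3(BJ)/def2-SVP. The saddle point carries a C4-S6 bond order of 0.26 at the transition state and an O5-C9 bond order of 0.24. Of the bonds already present, it carries a C4-N2 bond order of 2.10 and an S6-C9 bond order of 1.64. How much of the change in the new bonds is done? C4-S6 has made 25% of its change in bond order, and O5-C9 has made 24% of its change in bond order.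

Is one new bond further along than the other? C4-S6 and O5-C9 are about equally far along at the transition state. Does anything interrupt the path, and where does the saddle point lie on it? The path has a single stage, and the transition state is early.

Now the electrons: which way does charge move between the partners? Partner A has given up 0.05 e of charge at the transition state, and partner B has taken up 0.05 e of charge at the transition state.

Energies need a convention of their own, and unless the sentence names something else, read every energy as electronic energy at PBE0-D3(BJ)/def2-TZVP on geometries from B3LYP-D3(BJ)/def2-SVP in the gas phase and every barrier as measured from the complex of the two partners. How high is the step? The calculation gives a barrier that comes to 6.3 kcal/mol above the complex of the two partners, in electronic energy at PBE0-D3(BJ)/def2-TZVP//B3LYP-D3(BJ)/def2-SVP in the gas phase.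

What does the bending cost each partner? The electronic distortion energy of partner B at B3LYP-D3(BJ)/def2-SVP in the gas phase, 3.2 kcal/mol, is smaller than that of partner A, 13.0 kcal/mol. Set against those costs is an electronic interaction energy of -17.0 kcal/mol between the two distorted partners at the transition state at B3LYP-D3(BJ)/def2-SVP in the gas phase.

One question remains: where does the step end? The path closes with a reaction energy of -43.8 kcal/mol between the minima at the two ends of the path, in electronic energy at PBE0-D3(BJ)/def2-TZVP//B3LYP-D3(BJ)/def2-SVP in the gas phase.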